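`c1cc([C:5]#[N+:8][N-:4][C:1](C2CC2)=[O:3])co1`

At what distance between O3 and C5 does this step pass its transition state, and how high is its barrier?

The step as drawn is `c1cc([C:5]#[N+:8][N-:4][C:1](C2CC2)=[O:3])co1>>c1cc(-[c:5]2[o:3][c:1](C3CC3)[n:4][n:8]2)co1`. The step drawn here, read from left to right, is a ring closure of an N-acyl nitrile imine to a 1,3,4-oxadiazole.

On the left, C5 carries the furan ring and is drawn with a triple bond to N8, which bears the formal positive charge. N8 is bonded to N4, which bears the formal negative charge. N4 is bonded to C1, and C1 carries the cyclopropyl group and a double bond to O3. The product holds a five-membered ring of two carbons, two nitrogens and one oxygen. C5-O3 forms, and no bond is drawn as breaking. In the ring, C5-N8 drops to a double bond, C1-O3 drops to a single bond and N4-C1 rises to a double bond.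

Three questions are open. How far apart are C5 and O3 at the saddle point? How much of the new bond exists there, and where do the bonds along the chain stand? Does charge shift on the two atoms that meet?

The optimised saddle point has a C5-O3 distance of 2.31 Å at the transition state, and the path ends with a C5-O3 distance of 1.37 Å at the product end of the path. By bond order is meant the Wiberg bond order in the IAO basis, by charge the IAO charge, at B3LYP-D3(BJ)/def2-SVP. On this measure, C5-O3 stands at 16% of its change in bond order at the transition state, with a bond order of 0.21 for C5-O3. The bonds along the chain show a bond order of 2.20 for C5-N8, a bond order of 1.60 for C1-O3 and a bond order of 1.22 for N4-C1. This is an early transition state.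

For the two atoms that meet, the calculation has 0.10 e on C5 at the reactant end of the path and -0.50 e on O3. The saddle point carries 0.17 e on C5 at the transition state and -0.48 e on O3.

Now the energy. Unless something else is named, an energy here is an electronic energy at ωB97M-V/def2-TZVP on geometries from B3LYP-D3(BJ)/def2-SVP in the gas phase and a barrier is counted from the reactant at its lowest located minimum. Reaching the saddle point takes a barrier of 4.7 kcal/mol at ωB97M-V/def2-TZVP//B3LYP-D3(BJ)/def2-SVP in the gas phase, in electronic energy, above the reactant at its lowest located minimum. The step ends with a reaction energy of -40.0 kcal/mol at ωB97M-V/def2-TZVP//B3LYP-D3(BJ)/def2-SVP in the gas phase, in electronic energy, between the reactant and the product, each at its lowest located minimum.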